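`c1(ccc(c(C)c1)-c1c(-c2ccc(OC)cc2)c[cH:2][n:4]1[C@H:1]1[CH2:5][CH2:8][C@H:9]([CH2:3][CH2:6]1)[C:7](O)=O)C(N)=O`

A cyclohexane ring and a pyrrole ring are joined by the bond N4-C1. The pyrrole carbon next to N4 carries a benzene ring bearing a carboxamide and a methyl group, and the following pyrrole carbon carries a methoxyphenyl group. Across the cyclohexane ring from C1, C9 carries the carboxylic acid group, whose carbon is C7.

`c1(ccc(c(C)c1)-c1c(-c2ccc(OC)cc2)c[cH:2][n:4]1[C@H:1]1[CH2:5][CH2:8][C@H:9]([CH2:3][CH2:6]1)[C:7](O)=O)C(N)=O`

The moving part is the cyclohexane ring itself, C1-C5-C8-C9-C3-C6. What happens here is a cyclohexane ring leaving its chair. The chair is the one in which N4 on C1 is axial and C7 on C9 is equatorial. Whether this chair is the lower of the two was not computed. Both geometries and energies were taken from OrbMol v2, a neural network potential.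

The forecaster began from the drawing, noting that the ring substituents lay across from each other on C1 and C9 and were cis, and that the large pyrrole took the axial position on C1, which left the start already strained. The forecaster judged that its bulky aryl flank pressed toward the axial hydrogens on C3 and C8, and that only a turn bringing the flank with the hydrogen on C2 toward the cyclohexane could ease those contacts. Leaving the chair, the forecaster reasoned, would release part of that crowding as C1 swung N4 outward, and a twist-boat suited a cis pair with both groups leaning outward, while C7 stayed comfortable. The forecaster therefore placed both the barrier and the end state below those of unsubstituted cyclohexane. The barrier was taken to fall by less than the end state, because the forecaster thought eclipsing along C5-C8 or C3-C6 dominated at the saddle point, when only part of the relief had developed. The forecaster still placed the twist-boat above the chair, judging that torsional strain outweighed the relief.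

The potential was fitted to ωB97M-V with def2-TZVPD. The two minima are a chair and a twist-boat. The ring's puckering amplitude moves from 0.56 Å through 0.59 Å in the transition state to 0.78 Å. A turn about N4-C1 comes with the motion. The scale is gas-phase electronic energy, from the starting form, save where noted. The path passes through a saddle point 9.2 kcal/mol above the start in electronic energy. The path began from one initial conformer. The same saddle point carries 9.0 kcal/mol as the free energy of activation at 298 K (Grimme's treatment of low modes). For the barrier in electronic energy the guess came to 9.5 kcal/mol, 0.3 kcal/mol too high. The step ends 3.5 kcal/mol above its start in electronic energy. The free energy of the step at 298 K comes to 3.2 kcal/mol. The twist-boat faces a return barrier of 5.7 kcal/mol in electronic energy. The guess for end minus start in electronic energy, 4.0 kcal/mol, was 0.5 kcal/mol too high. This is the first leg of a ring inversion; the way on to the other chair was not computed.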